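`C1CC1[C:6]#[N+:7][O-:3].CC[C:5]#[C:8]C>>CC[c:5]1[c:6](C2CC2)[n:7][o:3][c:8]1C`

`CC(C)[C:6]#[N+:7][O-:3].CC[C:5]#[C:8]C>>CC[c:5]1[c:6](C(C)C)[n:7][o:3][c:8]1C`

Taken from left to right as drawn, each of the two reactions is a 1,3-dipolar cycloaddition of a nitrile oxide to an alkyne.

The cyclopropyl member and the isopropyl member start from the same alkyne, which carries an ethyl group on C5 and a methyl group on C8, and from the same nitrile oxide unit, in which C6 is triply bonded to N7 and N7 bears O3. On the left-hand side of each reaction stand these two separate molecules, with a positive formal charge on N7 and a negative one on O3. On the right-hand side stands one neutral molecule, with a five-membered ring that runs through C5, C6, N7, O3 and C8. The right-hand side has two bonds that the left-hand side lacks: C6-C5 forms, and O3-C8 forms. Gone are the two triple bonds of the left-hand side, C6-N7 and C5-C8; each of these atom pairs stays joined by a bond of the ring. The one group that is changed is the substituent on C6: a cyclopropyl group in the cyclopropyl member, an isopropyl group in the isopropyl member. On both sides of each reaction it sits directly on C6, an atom whose bonds change.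

Both reaction energies are defined alike: the difference between the separate, relaxed molecules of the two sides, with the left-hand side subtracted; the same structures, optimised at B3LYP-D3(BJ)/def2-SVP, are used for both kinds of energy, and the harmonic frequencies come from that level; which member has the lower, that is the more negative, reaction energy is said only for differences above 1.0 kcal/mol; the four reaction energies are computed at B3LYP-D3(BJ)/def2-SVP for the gas phase; each free energy is that of ideal gases at 1 atm and 298.15 K; where two molecules become one, the free motion of two is traded for vibration in one, and the entropy so lost puts the reaction energy in free energy above the electronic one.

The cyclopropyl member has a reaction energy of -80.4 kcal/mol in electronic energy, the isopropyl member one of -79.6 kcal/mol; the two differ by 0.8 kcal/mol: too close to call.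

Taken in free energy, the reaction energy is -61.2 kcal/mol in the cyclopropyl member's case and -58.9 kcal/mol in the isopropyl member's: a difference of 2.3 kcal/mol, and the cyclopropyl member lies lower.

The isopropyl member's reaction energy less the cyclopropyl member's equals the energy of an exchange on paper, in which the isopropyl member's reaction runs forwards and the cyclopropyl member's backwards.

The shifts from electronic energy to free energy are +19.2 kcal/mol (the cyclopropyl member) and +20.7 kcal/mol (the isopropyl member); the difference reads +0.8 kcal/mol in electronic energy and +2.3 kcal/mol in free energy and so changes by 1.5 kcal/mol.

Within the class (245 counted pairs from 172 reactions), this change of the kind of energy shifts a reaction energy by 17.8 kcal/mol and the difference within a pair by 0.7 kcal/mol, median sizes; in eight pairs out of ten the difference changes by at most 1.3 kcal/mol; for the 156 pairs that can be ranked in electronic energy, the ranking in free energy is the same in 143, reversed in none and too close to call in 13; this pair is one of the pairs counted for the class.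

If a pair is a new one of this class, the difference in electronic energy serves as the estimate in free energy, to within 1.3 kcal/mol eight times out of ten; in 143 of the 156 ranked pairs the lower member stays the same; single reaction energies are shifted at least twice as much, 17.8 kcal/mol against 0.7 kcal/mol in the median; the 1.3 kcal/mol reflects how the differences scatter, not how accurate the harmonic treatment is.

This pair's own difference changes by 1.5 kcal/mol between the two settings, outside the rule's 1.3 kcal/mol; no ranking can be given in electronic energy; in free energy the cyclopropyl member is the lower.

How often such an estimate holds was counted on some computed cases of the class; for further cases it may hold less often.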